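`COC(=O)C[N+:3](=[CH2:8])[O-:4].O=C(C(F)(F)F)[CH:6]=[CH2:5]`

A trifluoroacetyl group sits on C6 and a side chain ending in an ester group sits on N3 in the reaction as drawn, `COC(=O)C[N+:3](=[CH2:8])[O-:4].O=C(C(F)(F)F)[CH:6]=[CH2:5]>>COC(=O)C[N:3]1[CH2:8][C@H:6](C(=O)C(F)(F)F)[CH2:5][O:4]1`. C5 is the bare methylene end of the alkene, and C8 is the methylene carbon bonded to N3, which also bears O4. As drawn, from left to right, this step is a 1,3-dipolar cycloaddition of a nitrone to an alkene. Partner A is `[CH2:8]=[N+:3]([O-:4])CC(=O)OC`, which bears N3, O4 and C8, and partner B is `[CH2:5]=[CH:6]C(=O)C(F)(F)F`, which bears C5 and C6. Two bonds form, C8-C6 and O4-C5, and they close a five-membered ring that holds N3, C8, C6, C5 and O4. In the same step C8-N3 drops to a single bond and C6-C5 drops to a single bond.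

The forecaster reasoned that the trifluoroacetyl group would make the alkene strongly electron-poor. The forecaster expected the nitrone oxygen O4 to add to C5 as the most electrophilic carbon. The O4-C5 bond should therefore run ahead of C8-C6 at the transition state, and it should be the shorter of the two forming bonds. The forecaster assumed that the strongly activated alkene would keep the barrier down.

At the saddle point the calculation has C8-C6 at 2.40 Å and O4-C5 at 1.79 Å at the transition state. The forecast of 2.30 Å for C8-C6 came out 0.10 Å too short, which counts as a hit. On the oxygen side, the forecast of 2.05 Å for O4-C5 came out 0.26 Å too long. The finished ring has C8-C6 measuring 1.57 Å at the product end of the path and O4-C5 measuring 1.43 Å.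

Bond orders give a second measure of progress. The bond orders are of Wiberg's kind, in the IAO basis and the charges are IAO charges, at B3LYP-D3(BJ)/def2-SVP. The bond order of C8-C6 at the transition state, 0.25, is smaller than that of O4-C5, 0.56. C8-C6 has covered 24% of the way to its product bond order at the transition state, while O4-C5 has covered 55% of the way to its product bond order. On average the two forming bonds stand at 40% of their change in bond order, and this is an early transition state. The blind forecast that O4-C5 would be further along than C8-C6 at the transition state holds: at the transition state, O4-C5 is further along than C8-C6. Over the whole path, along the path O4-C5 changes before C8-C6, and along the path the bonds change in one stage. The optimised structure also has a synchronicity of 0.61 at the transition state. Within the reacting ring, the saddle point shows a bond order of 1.49 for C8-N3 at the transition state, a bond order of 1.31 for C6-C5 and a bond order of 1.13 for N3-O4.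

Which partner gives electrons on the way to this point? Partner A has given up 0.20 e of charge at the transition state, and partner B has taken up 0.20 e of charge at the transition state.

Energies come next. The level is M06-2X/def2-TZVP//B3LYP-D3(BJ)/def2-SVP in the gas phase and the energies are given in enthalpy, unless something else is named; a barrier is counted from the complex of the two partners. For the frontier orbitals of the two partners, the gap from the HOMO of partner B to the LUMO of partner A at B3LYP-D3(BJ)/def2-SVP, 7.2 eV, is larger than the gap from the HOMO of partner A to the LUMO of partner B at B3LYP-D3(BJ)/def2-SVP, 3.5 eV. What does it cost to bend each partner into shape? The electronic distortion energy of partner A at B3LYP-D3(BJ)/def2-SVP in the gas phase, 12.4 kcal/mol, and that of partner B, 12.8 kcal/mol, are about the same. Set against this stands an electronic interaction energy of -32.3 kcal/mol between the two distorted partners at the transition state at B3LYP-D3(BJ)/def2-SVP in the gas phase. The climb comes out as a 7.1 kcal/mol barrier in enthalpy above the complex of the two partners at M06-2X/def2-TZVP//B3LYP-D3(BJ)/def2-SVP in the gas phase. The blind forecast of 11.0 kcal/mol for the barrier in enthalpy above the complex of the two partners at M06-2X/def2-TZVP//B3LYP-D3(BJ)/def2-SVP in the gas phase came out 3.9 kcal/mol too high. At the end of the path stands a -23.1 kcal/mol reaction energy in enthalpy between the minima at the two ends of the path at M06-2X/def2-TZVP//B3LYP-D3(BJ)/def2-SVP in the gas phase.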